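In `COC(=O)[C:5](S(C)(=O)=O)=[N+:8]=[N-:4].FC(F)[C:7]#[CH:6]>>COC(=O)[C@:5]1(S(C)(=O)=O)[N:8]=[N:4][C:7](C(F)F)=[CH:6]1`, two groups sit on the reacting carbon C5 of the diazo molecule: a methyl ester group and a methylsulfonyl group. As drawn, from left to right, this step is a 1,3-dipolar cycloaddition of a diazo compound to an alkyne. The atoms bound to C5 are the carbonyl carbon of the ester, the sulfur of the sulfonyl group and N8, and C5 bears no hydrogen. N8 stands between C5 and the terminal nitrogen N4, and the diazo unit is drawn with formal charges, positive on N8 and negative on N4. The partner, `[CH:6]#[C:7]C(F)F`, is a terminal alkyne. Its triple bond joins C6, which bears a hydrogen, to C7, which bears a difluoromethyl group, a carbon with one hydrogen and two fluorine atoms.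

Five atoms take part: C5, N8 and N4 from the diazo compound, C6 and C7 from the alkyne. Two bonds form. C5-C6 joins the diazo carbon to the hydrogen-bearing end of the alkyne, and N4-C7 joins the terminal nitrogen to the end with the difluoromethyl group. The opposite pairing, with C5 on C7 and N4 on C6, is not the one drawn. C6-C7 drops to a double bond, C5-N8 drops to a single bond, and N8-N4 is drawn as a double bond on both sides of the arrow. Both nitrogen atoms stay in the product, and no atom leaves.

What is new in the product, `COC(=O)[C@@:5]1(S(C)(=O)=O)[CH:6]=[C:7](C(F)F)[N:4]=[N:8]1`, is a five-membered ring of C5, N8, N4, C7 and C6, and the formal charges of the diazo unit are gone. C5 is now a ring carbon with four different substituents, the ester and sulfonyl groups among them, and it is drawn in one configuration.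

B3LYP-D3(BJ)/def2-SVP for energies, geometries and harmonic frequencies alike, ideal gases at 298.15 K and 1 atm each; in this class two molecules meet at the saddle point, and barriers count from the separated molecules. The Gibbs free energy of activation is the electronic barrier plus the changes in zero-point energy and thermal enthalpy, plus the entropy term, which is minus the temperature times the change in entropy. In electronic energy 13.6 kcal/mol, in free energy 26.5 kcal/mol: this reaction's correction comes to +12.9 kcal/mol. By itself the entropy term is +12.6 kcal/mol: two molecules that moved freely are one unit at the saddle point, and that motion is now vibration. In the 227 reactions counted for this class the median correction is +12.8 kcal/mol, four in five from +11.6 kcal/mol to +14.4 kcal/mol; here it lies inside that range. Among these reactions a correction of +12.8 kcal/mol brought the electronic barrier to the one in free energy, within a margin of 1.6 kcal/mol, in at least four cases in five. For this reaction the sum is 26.4 kcal/mol, the computed barrier 26.5 kcal/mol: a gap of 0.1 kcal/mol, inside the margin.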